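`C1CC1[S-:9].CC(C)(C)[S:2][S:7]C`

The bonds to watch today are S9-S7 and S7-S2, and here they are in the reaction as drawn: `C1CC1[S-:9].CC(C)(C)[S:2][S:7]C>>C[S:7][S:9]C1CC1.CC(C)(C)[S-:2]`. S9-S7 forms and S7-S2 breaks. Read the left side with me. One partner is an anion with a three-membered carbon ring. Its sulfur, S9, carries the negative charge. The other partner holds a chain of two sulfurs: S7 bears a methyl group and S2 bears a tert-butyl group. On the right side, S7 still has its methyl group and is now bonded to S9, and the negative charge stands on S2. As drawn, from left to right, this step is a thiol-disulfide exchange, in which a thiolate attacks one sulfur of a disulfide and the other sulfur leaves as a thiolate. This calculation treats one thiolate anion and one disulfide in a continuum model of the solvent, with no explicit solvent molecule and with no thiol or added base.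

Between the two sides lies a saddle point, and our question sounds simple: what is its barrier? You will see several correct answers for that one structure. So keep three questions in mind. How high is it? Counted from where? And at which level of theory?

Here the level is ωB97M-V/def2-TZVP//B3LYP-D3(BJ)/ma-def2-SVP (with p functions on hydrogen) in a conductor-like polarizable continuum model of water, energies are told in electronic energy and a barrier is measured from the separated molecules, save where something else is named; the geometries were optimised in that medium too. How high, then? For this saddle point the calculation finds a barrier of 11.5 kcal/mol above the separated molecules, in electronic energy at ωB97M-V/def2-TZVP//B3LYP-D3(BJ)/ma-def2-SVP (with p functions on hydrogen) in a conductor-like polarizable continuum model of water.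

Now the starting point. What do two partners offer you as a zero? The separated molecules are one place to start. The complex that they form is another, a minimum of its own at the reactant end of the path. Take that complex as your zero and you meet a barrier of 15.2 kcal/mol above the complex of the two partners, in electronic energy at ωB97M-V/def2-TZVP//B3LYP-D3(BJ)/ma-def2-SVP (with p functions on hydrogen) in a conductor-like polarizable continuum model of water. How far apart do the two zeros lie? Counted from the complex of the two partners the barrier in electronic energy at B3LYP-D3(BJ)/ma-def2-SVP (with p functions on hydrogen) in a conductor-like polarizable continuum model of water is 3.5 kcal/mol higher than counted from the separated molecules. One caution: in a basis of this size each partner borrows the other's basis functions once the two are close, which lowers the complex and the transition state by a few kcal/mol against the separated molecules (basis-set superposition).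

Next, the level of theory. Keep the structures where they are, the saddle point and the minima alike, and change only the method used for the energy. What does each method give? The barrier in electronic energy above the separated molecules in a conductor-like polarizable continuum model of water, always with the saddle point and the minima on both sides as optimised at B3LYP-D3(BJ)/ma-def2-SVP (with p functions on hydrogen), comes to 4.1 kcal/mol at B3LYP-D3(BJ)/ma-def2-SVP (with p functions on hydrogen), 10.6 kcal/mol at M06-2X/def2-TZVP, 13.3 kcal/mol at ωB97X-D/def2-TZVP and 11.5 kcal/mol at ωB97M-V/def2-TZVP.

Where does the step lead? It leads to the new disulfide `CSSC1CC1` and the thiolate `CC(C)(C)[S-]`. The step has a reaction energy of 4.5 kcal/mol between the minima at the two ends of the path, in electronic energy at B3LYP-D3(BJ)/ma-def2-SVP (with p functions on hydrogen) in a conductor-like polarizable continuum model of water. The path has a reaction energy of 3.5 kcal/mol between the minima at the two ends of the path, in electronic energy at ωB97M-V/def2-TZVP//B3LYP-D3(BJ)/ma-def2-SVP (with p functions on hydrogen) in a conductor-like polarizable continuum model of water.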